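Exam question: how high is the barrier of the step below, and what does that number depend on?

The ring of atoms in which the bonds change appears in this reaction: `C[CH:5]=[N+:1]=[N-:2].C[C:4]#[C:6]C(F)(F)F>>C[C@H:5]1[N:1]=[N:2][C:6](C(F)(F)F)=[C:4]1C`. Five atoms make up that ring: C5, N1 and N2 from `C[CH:5]=[N+:1]=[N-:2]`, and C4 and C6 from `C[C:4]#[C:6]C(F)(F)F`. A methyl group stands on C5, a second methyl group on C4, and the trifluoromethyl group on C6. Two bonds form: C5-C4 and N2-C6. C5-N1 drops to a single bond. C4-C6, triple in the alkyne, is the double bond of the ring in `CC1=C(C(F)(F)F)N=N[C@@H]1C`. As drawn, from left to right, this step is a 1,3-dipolar cycloaddition of a diazo compound to an alkyne.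

How high does the saddle point of this step stand? From which starting point is that height counted? What becomes of the number when the level of theory changes, and when a continuum surrounds the molecules? Where does the path end?

The level is ωB97M-V/def2-TZVP//B3LYP-D3(BJ)/def2-SVP in the gas phase, the energies are given in electronic energy and a barrier is counted from the separated molecules, unless something else is named. For the step as drawn, the calculation finds a barrier of 12.4 kcal/mol at ωB97M-V/def2-TZVP//B3LYP-D3(BJ)/def2-SVP in the gas phase, in electronic energy, above the separated molecules.

The separated molecules are one starting point. A second one is the complex that the two partners form. The same saddle point then carries a barrier of 15.7 kcal/mol at ωB97M-V/def2-TZVP//B3LYP-D3(BJ)/def2-SVP in the gas phase, in electronic energy, above the complex of the two partners.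

The distance between these two starting points can also be read on the level of the geometries. Counted from the complex of the two partners the barrier in electronic energy at B3LYP-D3(BJ)/def2-SVP in the gas phase is 5.0 kcal/mol higher than counted from the separated molecules. One caution: in a basis of this size each partner borrows the other's basis functions once the two are close, which lowers the complex and the transition state by a few kcal/mol against the separated molecules (basis-set superposition).

The next question concerns the level of theory, with every structure held fixed. With the saddle point and the minima on both sides kept as optimised at B3LYP-D3(BJ)/def2-SVP, the barrier in electronic energy above the separated molecules in the gas phase comes to 9.8 kcal/mol at B3LYP-D3(BJ)/def2-SVP, 15.2 kcal/mol at B3LYP/6-31G(d), 13.8 kcal/mol at M06-2X/def2-TZVP, 10.8 kcal/mol at PBE0-D3(BJ)/def2-TZVP and 12.4 kcal/mol at ωB97M-V/def2-TZVP.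

Each of these values can be set against the level of the geometries. With B3LYP-D3(BJ)/def2-SVP as the reference, B3LYP/6-31G(d)//B3LYP-D3(BJ)/def2-SVP gives a barrier, counted from the separated molecules, that is 5.4 kcal/mol higher, in electronic energy in the gas phase. In the same way, with B3LYP-D3(BJ)/def2-SVP as the reference, M06-2X/def2-TZVP//B3LYP-D3(BJ)/def2-SVP gives a barrier, counted from the separated molecules, that is 4.0 kcal/mol higher, in electronic energy in the gas phase. Likewise, with B3LYP-D3(BJ)/def2-SVP as the reference, PBE0-D3(BJ)/def2-TZVP//B3LYP-D3(BJ)/def2-SVP moves the barrier, counted from the separated molecules, by no more than 1.0 kcal/mol, in electronic energy in the gas phase: the two values count as about the same.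

The medium comes last, with four continuum treatments to go through. At B3LYP-D3(BJ)/def2-SVP, in electronic energy, a conductor-like polarizable continuum model of acetonitrile in place of the gas phase moves the barrier, counted from the separated molecules, by 0.7 kcal/mol: the two values count as about the same. For the same solvent, at B3LYP-D3(BJ)/def2-SVP, in electronic energy, the SMD (solvation model based on density) continuum model of acetonitrile in place of the gas phase lowers the barrier, counted from the separated molecules, by 1.2 kcal/mol. Turning to the second solvent, at B3LYP-D3(BJ)/def2-SVP, in electronic energy, a conductor-like polarizable continuum model of toluene in place of the gas phase moves the barrier, counted from the separated molecules, by 0.3 kcal/mol: the two values count as about the same. Its remaining treatment completes the series: at B3LYP-D3(BJ)/def2-SVP, in electronic energy, the SMD (solvation model based on density) continuum model of toluene in place of the gas phase moves the barrier, counted from the separated molecules, by 0.2 kcal/mol: the two values count as about the same.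

What remains is the destination of the step, the closed five-membered ring. The step shows a reaction energy of -52.1 kcal/mol at B3LYP-D3(BJ)/def2-SVP in the gas phase, in electronic energy, between the minima at the two ends of the path. The path closes with a reaction energy of -57.0 kcal/mol at ωB97M-V/def2-TZVP//B3LYP-D3(BJ)/def2-SVP in the gas phase, in electronic energy, between the minima at the two ends of the path.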